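What does the step `C=[C:5]([N:6]=[C:3]=CN)[CH3:9]>>C=[C:5]=[N:6]/[C:3](=C\N)[CH3:9]` do, how high is its barrier, and what does its transition state look like?

The forecaster thought of a methyl group migrating across a carbon-nitrogen-carbon backbone. Let us read the drawing with that thought in mind. On the left, the methyl carbon C9 is bonded to C5, which also carries a methylene end. C5 is joined to N6, and N6 is joined to C3. On the right, C9 is bonded to C3. So C9-C5 breaks and C9-C3 forms. The amino group stands on the carbon next to C3 on both sides of the arrow.

Now follow the forecast, one idea at a time. The forecaster pictured a bridged arrangement with C9 bound weakly to C5 and C3 at once. The forecaster reasoned that alkyl groups of this kind migrate poorly. It reasoned that a methyl group would offer no lone pair or pi system to support the bridge. It argued that the methyl would have to invert or slide sideways while partly detached from both ends. The forecaster inferred a figure for the barrier from that difficulty.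

For the shape of the transition state, the forecaster looked at the two ends of the step. It expected the amino group in the product to donate into the new double bond. The forecaster judged that reactant and product would be close in stability. The two partial bonds should then be nearly symmetric. The transition state should therefore be central with C9 about equidistant from C3 and C5. Both partial bonds should be stretched beyond a normal single bond and they should still lie within bonding range. The forecaster guessed a length for each.

Now to the calculation, beginning with the height of the climb. Energies are given in electronic energy at ωB97M-V/def2-TZVP//B3LYP-D3(BJ)/def2-SVP in the gas phase, unless something else is named, and a barrier is counted from the minimum at the reactant end of the path. For this step the calculation gives a barrier in electronic energy above the minimum at the reactant end of the path at ωB97M-V/def2-TZVP//B3LYP-D3(BJ)/def2-SVP in the gas phase that comes to 91.8 kcal/mol. The blind forecast of 45.0 kcal/mol for the barrier in electronic energy above the minimum at the reactant end of the path at ωB97M-V/def2-TZVP//B3LYP-D3(BJ)/def2-SVP in the gas phase lies 46.8 kcal/mol under the calculated value. The step as a whole has a reaction energy in electronic energy between the minima at the two ends of the path at ωB97M-V/def2-TZVP//B3LYP-D3(BJ)/def2-SVP in the gas phase that comes to -12.0 kcal/mol. At this level the product lies further below the reactant than the forecaster's guess of close stability suggested. Along the path the bonds change in one stage.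

Next, the geometry. The reacting atoms C9, C5, N6 and C3 form a ring of four atoms at the transition state. The optimised reactant has a C9-C5 distance of 1.50 Å at the reactant end of the path, and the optimised saddle point has a C9-C5 distance of 1.99 Å at the transition state. The forecast of 2.05 Å for C9-C5 is 0.06 Å longer than the calculated value and counts as a hit. The new bond has a C9-C3 distance of 1.50 Å at the product end of the path, and the saddle point has a C9-C3 distance of 1.96 Å at the transition state. The forecast of 2.10 Å for C9-C3 is 0.14 Å longer than the calculated value and counts as a hit.

The motion across the saddle point comes with a single imaginary frequency of 943i cm-1. C9-C3 makes up 43% of the stretching of the two forming and breaking bonds in the imaginary mode, and C9-C5 makes up 57% of the stretching of the two forming and breaking bonds in the imaginary mode.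

How far have the bonds come at that point? By bond order is meant the Wiberg bond order in the IAO basis, by charge the IAO charge, at B3LYP-D3(BJ)/def2-SVP. The two partial bonds show a bond order of 0.48 for C9-C3 at the transition state and a bond order of 0.49 for C9-C5. Along the backbone stand a bond order of 1.39 for C5-N6 and a bond order of 1.49 for N6-C3. The migrating carbon C9 carries -0.40 e on C9 at the reactant end of the path and -0.47 e on C9 at the transition state. C9-C3 has covered 47% of the way to its product bond order, and C9-C5 has covered 52% of the way to its product bond order. The two forming and breaking bonds have made 50% of their change in bond order on average. The blind forecast that the transition state would be central holds: the saddle point is central.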